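Notes to self on this one, starting from the drawing: `N#C[C:1]([CH:8]=[CH2:3])=[CH2:7].C[C:5](c1ccccc1)=[S:9]>>C[C@@:5]1(c2ccccc2)[CH2:3][CH:8]=[C:1](C#N)[CH2:7][S:9]1`. On the left, the cyano group sits on C1, an inner carbon of the diene, and C1 is double-bonded to the methylene end C7. Its inner neighbour C8 bears one hydrogen and is double-bonded to the second methylene end, C3. In the partner, C5 carries a methyl group and a phenyl ring, and S9 is double-bonded to C5 with nothing further attached. As drawn, from left to right, this step is a hetero-Diels-Alder reaction of a diene with a thiocarbonyl compound.

Two separate molecules stand on the left and one on the right. The right-hand molecule is a ring of six atoms, five carbons and one sulfur. New on the product side are C3-C5, which ties a methylene end of the diene to the thiocarbonyl carbon, and C7-S9, which ties the other methylene end to sulfur. No bond between two atoms is gone outright in the drawing. C5-S9 drops to a single bond. C1-C7 drops to a single bond, and so does C3-C8. C8-C1 rises to a double bond, the one double bond of the ring. In the product, C5 bears methyl, phenyl, S9 and C3, and the drawing gives it one defined configuration. C3 and C7 are both ring methylene groups: C3 lies between C5 and C8, C7 between C1 and S9. Sulfur is thus attached to the methylene group beside the cyano-bearing carbon.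

One set of geometries, optimised at B3LYP-D3(BJ)/def2-SVP, serves both levels; by reaction energy is meant the difference between the separate, relaxed molecules of the two sides; electronic energies in the gas phase are used throughout. The reaction energy of this step is -37.7 kcal/mol at M06-2X/def2-TZVP, -40.1 kcal/mol at ωB97M-V/def2-TZVP: the reaction energy shifts by -2.4 kcal/mol. Within the class, over 160 counted steps, the shift has its median at -2.8 kcal/mol; -4.3 kcal/mol to -1.4 kcal/mol holds eight of ten; this step, one of those counted, lies inside that span. For a further step of this class, the estimate of the reaction energy at ωB97M-V/def2-TZVP is the value at M06-2X/def2-TZVP less 2.8 kcal/mol, give or take 1.5 kcal/mol (how far that span reaches from its median); that margin is on the change of level alone; 1.5 kcal/mol of margin on a median of 2.8 kcal/mol is more than half: what carries to a further step is the direction of the shift more than its size. For this step the rule yields -37.7 kcal/mol less 2.8 kcal/mol, that is -40.5 kcal/mol; the calculation at ωB97M-V/def2-TZVP has -40.1 kcal/mol, a gap of 0.4 kcal/mol, inside the margin; the rule aside, 2.4 kcal/mol separates the value at M06-2X/def2-TZVP from the value at ωB97M-V/def2-TZVP.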